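In `Cl[C:1]([CH:9]=[CH2:8])=[CH2:6].C[N:2]=[O:7]>>C[N:2]1[CH2:6][C:1](Cl)=[CH:9][CH2:8][O:7]1`, the bonds to be made are C6-N2 and C8-O7, while C1-C6, C9-C8 and N2-O7 each drop to a single bond. The step drawn here, read from left to right, is a hetero-Diels-Alder reaction of a diene with a heterodienophile. The diene `[CH2:8]=[CH:9][C:1](=[CH2:6])Cl` is a chain of four carbons, C6, C1, C9 and C8, with a double bond at each end. C6 and C8 are its methylene ends, C9 carries one hydrogen, and C1 carries the chlorine. The heterodienophile `C[N:2]=[O:7]` has a nitrogen-oxygen double bond, N2-O7, with a methyl group on N2 and an unsubstituted oxygen, O7. The product `C[N:2]1[CH2:6][C:1](Cl)=[CH:9][CH2:8][O:7]1` is a six-membered ring of N2, C6, C1, C9, C8 and O7, in which the nitrogen and the oxygen are directly bonded to each other. Within that ring, C1-C9 rises to a double bond. The energies are electronic, in the gas phase; one set of geometries, optimised at B3LYP-D3(BJ)/def2-SVP, serves both levels; by reaction energy is meant the difference between the separate, relaxed molecules of the two sides. This step's reaction energy reads -36.8 kcal/mol at B3LYP-D3(BJ)/def2-SVP and -29.9 kcal/mol at B3LYP-D3(BJ)/def2-TZVP: a shift of +6.9 kcal/mol. Among the 648 steps counted for this class, the median shift is +6.6 kcal/mol and eight of ten fall between +4.2 kcal/mol and +7.8 kcal/mol; this step, one of those counted, lies inside that span. For a further step in this class, add 6.6 kcal/mol to its reaction energy at B3LYP-D3(BJ)/def2-SVP to estimate the one at B3LYP-D3(BJ)/def2-TZVP, give or take 2.4 kcal/mol, that span's farthest reach from its median; the margin is on the shift between the two levels alone, not on how accurate either level is. For this step the rule yields -36.8 kcal/mol plus 6.6 kcal/mol, that is -30.2 kcal/mol; the value computed at B3LYP-D3(BJ)/def2-TZVP is -29.9 kcal/mol; the difference, 0.3 kcal/mol, is inside the margin.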